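`C[C:6]#[N+:1][CH2-:9].C/[CH:8]=[CH:2]/C=O>>C[C:6]1=[N:1][CH2:9][C@@H:2](C=O)[C@@H:8]1C`

`[CH:6]#[N+:1][CH2-:9].C/[CH:8]=[CH:2]/C=O>>C[C@@H:8]1[CH:6]=[N:1][CH2:9][C@H:2]1C=O`

The pair shown is made of two reactions of a single class: from left to right as drawn, a 1,3-dipolar cycloaddition of a nitrile ylide to an alkene each time.

The single change between the two structures stands on C6: the methyl member carries a methyl group there, the hydrogen member a hydrogen atom. On the left-hand side of each reaction stand two separate molecules: a nitrile ylide, the open chain C6, N1, C9 with a triple bond between C6 and N1, a formal positive charge on N1 and a formal negative charge on C9; and an alkene with the double bond C8-C2, a methyl group on C8 and an aldehyde group on C2. On the right-hand side stands one molecule, a five-membered ring of C6, N1, C9, C2 and C8. Two bonds form in both reactions, C6-C8 and C9-C2. C8-C2 drops to a single bond, the triple bond is drawn as a double bond, and both formal charges are gone. The varied group sits on an atom whose bonds change, on each side: on the chain end C6 at the left, and at the right on the ring carbon C6, which holds the new bond C6-C8.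

The four reaction energies are electronic energies, computed at B3LYP-D3(BJ)/def2-SVP; one definition serves both members: right-hand side less left-hand side, taken between the separate, relaxed molecules of the two sides; reaction energies are ranked with their signs, the more negative being the lower, and not ranked at 1.0 kcal/mol or less apart; in the solvent model no structure is relaxed again: reactants and products stand as optimised in the gas phase.

For the reaction energy in the gas phase the calculation returns -66.7 kcal/mol for the methyl member and -64.9 kcal/mol for the hydrogen member, so that the methyl member lies 1.8 kcal/mol lower.

The reaction energies in a conductor-like polarizable continuum model of acetonitrile are -65.7 kcal/mol (the methyl member) and -63.5 kcal/mol (the hydrogen member); the two differ by 2.2 kcal/mol, with the methyl member the lower.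

Run the hydrogen member's reaction forwards and the methyl member's backwards, on paper: the energy of that exchange is the hydrogen member's reaction energy less the methyl member's.

The step from the gas phase to the conductor-like model of acetonitrile changes the reaction energy of the methyl member by +1.0 kcal/mol and that of the hydrogen member by +1.4 kcal/mol: the difference goes from +1.8 kcal/mol to +2.2 kcal/mol, a change of 0.4 kcal/mol.

In this class, where 149 pairs of 176 reactions are counted, by size, reaction energies shift by 0.5 kcal/mol in the median and differences change by 0.4 kcal/mol; eight in ten differences change by no more than 0.6 kcal/mol; a lower member is named in the gas phase in 115 pairs; in the conductor-like model of acetonitrile that member stays lower in 111, gives way in none, and the call is too close in 4; this pair is part of that count.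

Looking ahead to the next pair of this class, carry the difference in the gas phase over unchanged; eight times out of ten the difference in the conductor-like model of acetonitrile lies within 0.6 kcal/mol of that; in 111 of the 115 ranked pairs the lower member stays the same; single reaction energies are shifted more, but less than twice as much: 0.5 kcal/mol against 0.4 kcal/mol in the median; the counts compare one setting with the other and give no verdict on the continuum model.

For this pair the rule is off by 0.4 kcal/mol, a miss within the 0.6 kcal/mol that covers eight pairs in ten; and the methyl member keeps the lower reaction energy from the gas phase to the conductor-like model of acetonitrile.

How often such an estimate holds was counted on some computed cases of the class; for further cases it may hold less often.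

The gas-phase reaction energies are better taken from ωB97M-V/def2-TZVP, which on the same geometries gives -73.9 kcal/mol for the methyl member and -71.5 kcal/mol for the hydrogen member.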